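Question: for the reaction `C=C[C:4](C(=O)OC)=[N+:7]=[N-:8].C[C:1]#[C:5]C=O>>C=C[C@@:4]1(C(=O)OC)[N:7]=[N:8][C:1](C)=[C:5]1C=O`, how high is the barrier, and where along the path does the transition state lie?

The ring of atoms in which the bonds change has five members: C4, N7, N8, C1 and C5. As drawn, from left to right, this step is a 1,3-dipolar cycloaddition of a diazo compound to an alkyne.

The structures give the bonds. In the diazo compound, `C=C[C:4](C(=O)OC)=[N+:7]=[N-:8]`, C4 carries a vinyl group and a methyl ester group and is joined to N7. N7 bears a formal positive charge and is joined to the terminal atom N8, which bears a formal negative charge. In the alkyne, `C[C:1]#[C:5]C=O`, C1 carries a methyl group, C5 carries a formyl group, and a triple bond joins the two. Two bonds form: C4-C5 and N8-C1. C4-N7, drawn double in the diazo compound, drops to a single bond. In the drawn product, `C=C[C@@:4]1(C(=O)OC)[N:7]=[N:8][C:1](C)=[C:5]1C=O`, the ring holds one double bond between N7 and N8 and another between C1 and C5. C4 there has four single bonds: to the vinyl group, the ester group, N7 and C5.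

What the drawing leaves open is the height of the barrier, the place of the transition state on the path, and whether that transition state counts as early or late. For the numbers that answer these questions, unless something else is named, barriers are counted from the complex of the two partners and given in electronic energy, in the gas phase, at B3LYP-D3(BJ)/def2-SVP. Charges are IAO charges and bond orders are Wiberg bond orders in the IAO basis.

On the computed path, the pairs of atoms to look at are C4 with C5 and N8 with C1. The point at 24% of the stretch of the path in which the bonds change has an electronic energy at B3LYP-D3(BJ)/def2-SVP in the gas phase of 19.8 kcal/mol above the complex of the two partners, with 2.48 Å for C4-C5 (bond order 0.13), 2.18 Å for N8-C1 (0.23).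

Where does the transition state lie? The transition state comes at 37% of the stretch of the path in which the bonds change.

How high is the barrier? In the calculation, the step has a barrier that comes to 22.0 kcal/mol above the complex of the two partners, in electronic energy at B3LYP-D3(BJ)/def2-SVP in the gas phase. A further calculation gives a barrier that comes to 24.8 kcal/mol above the complex of the two partners, in electronic energy at ωB97M-V/def2-TZVP//B3LYP-D3(BJ)/def2-SVP in the gas phase.

Is this transition state early or late? Early or late is judged here by the bond orders: on average the two forming bonds have come 31% of their way at the transition state (early under 40%, late over 60%), which makes it early; the place on the way, in per cent of the stretch, is a second measure. Along the path the bonds change in one stage.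

Towards the product side of the path, the same two pairs of atoms, C4 with C5 and N8 with C1, are the ones to read again. The point at 97% of the stretch of the path in which the bonds change has an electronic energy at B3LYP-D3(BJ)/def2-SVP in the gas phase of 17.4 kcal/mol below the complex of the two partners, with 1.62 Å for C4-C5 (bond order 0.90), 1.46 Å for N8-C1 (1.04).

The point at 97% of that stretch is not the path's end: its energy stands 16.5 kcal/mol above the minimum at the product end of the path. The step comes with a -33.9 kcal/mol reaction energy between the minima at the two ends of the path, in electronic energy at B3LYP-D3(BJ)/def2-SVP in the gas phase.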